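`C[C:5](C)=[S+:1][O-:3].CC(C)[C:7]#[CH:4]`

Two methyl groups sit on C5, the carbon of the sulfine, and its neighbour S1 carries O3, drawn with a positive charge on S1 and a negative charge on O3. On the alkyne, C7 bears an isopropyl group and C4, the far end of the triple bond, bears one hydrogen. The reaction as drawn is `C[C:5](C)=[S+:1][O-:3].CC(C)[C:7]#[CH:4]>>CC(C)[C:7]1=[CH:4][O:3][S:1][C:5]1(C)C`. The step drawn here, read from left to right, is a 1,3-dipolar cycloaddition of a sulfine (a thiocarbonyl oxide) to an alkyne. The left side holds two molecules, the sulfine and the terminal alkyne; the right side holds one, a ring of five atoms with sulfur and oxygen bonded to each other and one carbon-carbon double bond. Two bonds are new on the product side. C5-C7 forms between the sulfine carbon with its two methyl groups and the alkyne carbon with its isopropyl group. O3-C4 forms between the sulfine oxygen and the alkyne carbon with the hydrogen. No bond breaks outright in the drawing. C5-S1 drops to a single bond. C7-C4, a triple bond on the left, is a double bond on the right. The positive charge on S1 and the negative charge on O3 have no counterpart in the product, where every atom is drawn without a formal charge. In this class two molecules become one; for both reaction energies the reactant side's energy is taken off the product side's: a difference between the separate, relaxed molecules of the two sides; a single level serves throughout, B3LYP-D3(BJ)/def2-SVP in the gas phase, for geometries and harmonic frequencies too; free energies are for ideal gases at 298.15 K, each species at 1 atm. The electronic reaction energy of this step, -56.1 kcal/mol, becomes -38.4 kcal/mol in free energy: the correction amounts to +17.7 kcal/mol. Two molecules end as one, so free motion has turned into vibration: the entropy term alone comes to +14.3 kcal/mol; the remaining +3.4 kcal/mol of the correction comes from zero-point energy and thermal enthalpy. Whatever the class, over 22,021 computed steps in which two molecules become one, the largest with 28 non-hydrogen atoms, the corrections have their median at +18.1 kcal/mol; +16.1 kcal/mol to +19.7 kcal/mol holds four in five; where no class is known, add 18.1 kcal/mol to the electronic reaction energy and keep a margin of 2.0 kcal/mol. The margin is too narrow for some kinds of joining, though, whose correction is only about 15 kcal/mol. Among 679 counted steps of this class the median correction is +17.8 kcal/mol; +16.3 kcal/mol to +19.2 kcal/mol holds four in five; this step lies inside that range. With the class known, add 17.8 kcal/mol to a further step's electronic reaction energy to get the one in free energy, with a margin of 1.5 kcal/mol, that range's farthest reach from its median; such a margin covers the correction alone and says nothing of how accurate either reaction energy is. For this step the coarser estimate is -38.0 kcal/mol, the computed value -38.4 kcal/mol: 0.4 kcal/mol away, inside the coarser rule's margin of 2.0 kcal/mol. By the class's rule the estimate is -56.1 kcal/mol plus 17.8 kcal/mol, or -38.3 kcal/mol: a gap of 0.1 kcal/mol to the computed -38.4 kcal/mol, inside that rule's margin of 1.5 kcal/mol; of the two the class's rule lands nearer. The def2-SVP basis is too small for the bonds of oxidised sulfur. On the same geometries the more reliable ωB97M-V/def2-TZVP gives this step an electronic reaction energy of -44.5 kcal/mol.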